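What could the forecaster see? I write it down for myself. It had the structures, the four bonds that change, and the questions asked. It had no number from any calculation. I begin in the same place.

The reaction is `C[CH2:9]C.N[O:6][CH:8]=O>>C[CH:9](C)[CH:8]=O.N[OH:6]`. One reactant is `C[CH2:9]C`. Its middle carbon is C9, and C9 carries H9 and two methyl groups. The other reactant is `N[O:6][CH:8]=O`. There O6 sits between an amino nitrogen and the formyl carbon C8. The products are `C[CH:9](C)[CH:8]=O` and `N[OH:6]`. I compare the two sides. C9-C8 forms. H9-O6 forms. C9-H9 breaks. C8-O6 breaks. Two bonds form, two bonds break. The four reacting atoms C9, H9, O6 and C8 make a ring of four atoms at the transition state.

Now the forecaster's reasoning, kept short. The forecaster pictured the hydrogen bridging between carbon and oxygen in a bent arrangement. It reasoned that such a bent transfer should be costly. The forecaster argued that C8 would be attacked while its bond to O6 stretches. It thought that the stabilisation of the ester would be given up before the new carbon-carbon bond pays anything back. The forecaster judged that the two methyl groups on C9 would help somewhat. It thought that the amino group should make O6 a willing acceptor of hydrogen and a willing leaving group. The forecaster reasoned that strong bonds would be traded for a carbon-carbon bond and a weaker bond from oxygen to hydrogen. It expected the products to lie above the reactants, and it expected a very high barrier. The forecaster inferred from this that the transition state should look like the products. It expected C9-H9 to be stretched well beyond a normal bond, and it expected the two carbons to have drawn close. The forecaster concluded that the transition state would be late.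

That is the forecast. I turn to the calculation and take one item at a time.

The RGD1 data set gives the saddle point and the energies: electronic energies at B3LYP-D3/TZVP in the gas phase, each side as the set optimised it, each molecule on its own. Ours, on the set's geometries, are the bond orders (Wiberg, IAO basis) and the IAO charges, at B3LYP-D3(BJ)/def2-SVP. The set assigned the saddle point to this reaction with a trained classifier, and it reports no path followed from it at a DFT level.

I take the new carbon-carbon contact at the start. The optimised saddle point has C9-C8 measuring 2.04 Å at the transition state. On that distance, the forecast of 2.05 Å for C9-C8 is 0.01 Å longer than the calculated value and counts as a hit.

Next, the bond that gives up the hydrogen. I find C9-H9 measuring 1.39 Å. The forecast of 1.45 Å for C9-H9 is 0.06 Å longer than the calculated value and counts as a hit.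

The ring has two other edges, and I note them for the full picture. They are H9-O6 measuring 1.26 Å and C8-O6 measuring 1.74 Å.

Lengths are one view. Bond orders are another. For the two forming bonds the saddle point shows C9-C8 with a bond order of 0.41 and H9-O6 with a bond order of 0.36. For the two breaking bonds, the bond order of C8-O6 at the transition state, 0.52, is larger than that of C9-H9, 0.34.

How far has each bond come? I go round the ring. On the forming pair: C9-C8 stands at 42% of its change in bond order at the transition state, and H9-O6 stands at 41% of its change in bond order. At the transition state, C9-C8 and H9-O6 are about equally far along. On the breaking pair: C9-H9 stands at 64% of its change in bond order at the transition state, and C8-O6 stands at 53% of its change in bond order. One figure covers all four: on average the four forming and breaking bonds stand at 50% of their change in bond order.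

That brings me to the look of the transition state. The blind forecast that the transition state would be late does not hold: the transition state is central.

The energies remain. I take the balance of the two sides, then the way back, then the climb. The two sides differ by a reaction energy that comes to 8.6 kcal/mol. The back reaction has a reverse barrier above the separate products that comes to 63.0 kcal/mol. The forward direction has a barrier above the separate reactants that comes to 71.6 kcal/mol. As for that height, the blind forecast of 70.0 kcal/mol for the barrier lies 1.6 kcal/mol under the calculated value and counts as a hit.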